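`COC(OC)[N+:2](=[CH2:9])[B-:5](F)(F)[CH2:7]/[CH:3]=[CH:4]/C`

Student: Which bond responds at the transition state when the isopropyl group on N2 is swapped for a dimethoxymethyl group?

Tutor: Let us start from the drawing, and take the dimethoxymethyl member as the reaction: `COC(OC)[N+:2](=[CH2:9])[B-:5](F)(F)[CH2:7]/[CH:3]=[CH:4]/C>>COC(OC)[N:2]([CH2:9][C@H:4](C)[CH:3]=[CH2:7])[B:5](F)F`. The other member, `[CH2:9]=[N+:2](C(C)C)[B-:5](F)(F)[CH2:7]/[CH:3]=[CH:4]/C`, differs in one group: an isopropyl group stands on N2. Read the atoms across the arrow. C4 and C9 join in a new bond, and C7-B5 breaks. C3-C7 rises to a double bond, C4-C3 drops to a single bond, and N2-C9 drops to a single bond. B5 stays on N2. The six atoms C4, C9, N2, B5, C7 and C3 form the ring of the transition state. The varied group sits on N2, directly beside C9, which takes the new bond, and directly beside B5, which lets go of C7.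

Two things are open. How high is the barrier in each member? And what does each bond do on the way there?

Barriers are the place to begin: energies are given in electronic energy at ωB97M-V/def2-TZVP//B3LYP-D3(BJ)/def2-SVP in the gas phase and a barrier is counted from the reactant at its lowest located minimum, unless something else is named. Each member's transition state is a boat; the chair paths are not compared here. In the calculation, going from the isopropyl member to the dimethoxymethyl member lowers the barrier in electronic energy above the reactant at its lowest located minimum at ωB97M-V/def2-TZVP//B3LYP-D3(BJ)/def2-SVP in the gas phase by 5.7 kcal/mol, from 18.7 kcal/mol to 13.0 kcal/mol.

Now the transition states, one bond at a time: the bond orders are of Wiberg's kind, in the IAO basis, at B3LYP-D3(BJ)/def2-SVP. Take C4-C9, the new bond at C9. The share of its change in bond order that C4-C9 has made at the transition state of the isopropyl member, 44%, and that at the transition state of the dimethoxymethyl member, 44%, are about the same. Next comes C7-B5, the bond that breaks at B5. The share of its change in bond order that C7-B5 has made at the transition state of the dimethoxymethyl member, 33%, is smaller than that at the transition state of the isopropyl member, 45%.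

Within the isopropyl member, how do the two bonds stand against each other? At the transition state of the isopropyl member, C7-B5 and C4-C9 are about equally far along. How evenly do the two bonds change in each member? The synchronicity at the transition state of the isopropyl member, 0.99, is larger than that at the transition state of the dimethoxymethyl member, 0.85. And the mean over the two bonds? The mean share of their change in bond order that the two forming and breaking bonds have made at the transition state of the isopropyl member, 44%, is larger than that at the transition state of the dimethoxymethyl member, 38%.

Where does each transition state sit along the path? The transition state of the isopropyl member is central, and the transition state of the dimethoxymethyl member is early. Where does each reaction end? The reaction energy in electronic energy between the reactant and the product, each at its lowest located minimum at ωB97M-V/def2-TZVP//B3LYP-D3(BJ)/def2-SVP in the gas phase for the dimethoxymethyl member, -28.7 kcal/mol, is lower than that for the isopropyl member, -23.0 kcal/mol.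

Does the barrier go along with the share of its change that C7-B5 has made?

In this pair the lower barrier in electronic energy above the reactant at its lowest located minimum at ωB97M-V/def2-TZVP//B3LYP-D3(BJ)/def2-SVP in the gas phase goes with the smaller share of its change in bond order that C7-B5 has made at the transition state.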